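`C[C:5]#[N+:3][S-:7].CO[C:6]1=[CH:2]CCCC1=O>>CO[C@:6]12C(=O)CCC[C@H:2]1[S:7][N:3]=[C:5]2C`

`[CH:5]#[N+:3][S-:7].CO[C:6]1=[CH:2]CCCC1=O>>CO[C@:6]12C(=O)CCC[C@H:2]1[S:7][N:3]=[CH:5]2`

Each of the two reactions drawn here, read from left to right, is a 1,3-dipolar cycloaddition of a nitrile sulfide to an alkene.

In the methyl member and the hydrogen member alike, the alkene is the same molecule: a six-membered carbocycle that holds a ketone and one ring double bond, C6-C2. C6 carries a methoxy group and is bonded to the ketone carbon; C2 carries one hydrogen atom, and three methylene groups complete the ring. The other partner in each member is a nitrile sulfide, the chain C5, N3, S7, drawn with a triple bond C5-N3, a formal positive charge on N3 and a formal negative charge on S7. Two bonds form in both reactions: C5-C6 and S7-C2. No bond breaks. C6-C2 drops to a single bond, and C5-N3 is drawn as a double bond in the product. The one group that differs sits on C5, an atom that gains a bond: the methyl member has a methyl group there, the hydrogen member a hydrogen atom. Each product is a bicycle in which a new five-membered ring shares an edge with the six-membered ring. The new ring runs through C6, C2, S7, N3 and C5. In it, C6 keeps its methoxy group and C5 keeps the methyl group or the hydrogen atom.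

No structure is optimised anew for either level: the geometries are those of B3LYP-D3(BJ)/def2-SVP; the numbers compared are electronic energies in the gas phase; either member's barrier starts from the separated molecules; which barrier is the lower is said only for gaps over 1.0 kcal/mol.

At B3LYP/def2-SVP the barrier is 16.7 kcal/mol for the methyl member and 15.2 kcal/mol for the hydrogen member; between the two lies a gap of 1.5 kcal/mol, the hydrogen member being the lower.

At B3LYP-D3(BJ)/def2-SVP the calculation gives 4.9 kcal/mol for the methyl member and 5.0 kcal/mol for the hydrogen member: 0.1 kcal/mol apart, and so too close to call.

Set against B3LYP/def2-SVP, B3LYP-D3(BJ)/def2-SVP moves the methyl member's barrier by -11.8 kcal/mol and the hydrogen member's by -10.2 kcal/mol; taken as the hydrogen member's barrier less the methyl member's, the gap is -1.5 kcal/mol at B3LYP/def2-SVP and +0.1 kcal/mol at B3LYP-D3(BJ)/def2-SVP, a move of 1.6 kcal/mol.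

Among 522 counted pairs that 364 reactions of the class form, the sizes of the moves have these medians: 9.3 kcal/mol for a barrier, 0.6 kcal/mol for a gap; for eight of ten gaps the move is 1.8 kcal/mol or less; among the 317 pairs with a called gap at B3LYP/def2-SVP the order is the same at B3LYP-D3(BJ)/def2-SVP for 227, the other way round for 8 and too close to call for 82; the count takes in this pair too.

Turning to a further pair of the class, take the gap at B3LYP/def2-SVP as the estimate of the gap at B3LYP-D3(BJ)/def2-SVP, usually to within 1.8 kcal/mol; against a gap's 0.6 kcal/mol, a barrier's own median move is 9.3 kcal/mol: twice as much or more; what is counted is what the change of level does to a pair's gap, not the error of either level.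

Worked on this pair: a move of 1.6 kcal/mol, within the allowance of 1.8 kcal/mol; the hydrogen member has the lower barrier at B3LYP/def2-SVP; at B3LYP-D3(BJ)/def2-SVP the two are too close to call.

How often such an estimate holds was counted on some computed cases of the class; for further cases it may hold less often.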